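I read the drawing group by group: `CN=[C:5]=[N:8]C(C)C.C[C:7](=[O:4])[OH:6]>>C/N=[C:5](/[NH:8]C(C)C)[O:4][C:7](C)=[O:6]`. C5 sits between two nitrogens and is double-bonded to each. N8 carries an isopropyl group. The other nitrogen carries a methyl group. On the acid side, C7 carries a methyl group, O4 as the carbonyl oxygen, and O6 with H6 on it.

As drawn, from left to right, this step is an addition of a carboxylic acid to a carbodiimide over a ring of six, giving the O-acylisourea.

Now the bonds, atom by atom. N8-H6 forms. C5-O4 forms. O6-H6 breaks. H6 goes to N8 and O4 goes to C5, so both ends of the N8-C5 double bond take a new partner. N8-C5 drops to a single bond. O4-C7 drops to a single bond. C7-O6 rises to a double bond. O6 becomes the carbonyl oxygen, and O4 becomes the link between C7 and C5. The other nitrogen keeps its double bond to C5 as drawn. That much the structures give me. The rest I ask where the path reaches it.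

I need a common footing for the numbers. Energies are given in electronic energy at B3LYP-D3(BJ)/def2-SVP in the gas phase and a barrier is counted from the complex of the two partners, unless something else is named. Bond orders are Wiberg bond orders in the IAO basis and charges are IAO charges.

I walk the path from the reactant end. I watch N8-H6, C5-O4 and O6-H6. 25% of the way along the stretch of the path in which the bonds change, the electronic energy at B3LYP-D3(BJ)/def2-SVP in the gas phase lies 11.1 kcal/mol above the complex of the two partners; N8-H6 measures 1.48 Å (bond order 0.26), C5-O4 measures 2.21 Å (0.10), O6-H6 measures 1.04 Å (0.60).

Where does the transition state lie? The transition state is reached at 37% of the stretch of the path in which the bonds change. How high is that saddle point? The calculation gives a barrier that comes to 15.7 kcal/mol above the complex of the two partners, in electronic energy at B3LYP-D3(BJ)/def2-SVP in the gas phase. Beside it I write a barrier that comes to 17.4 kcal/mol above the complex of the two partners, in electronic energy at ωB97M-V/def2-TZVP//B3LYP-D3(BJ)/def2-SVP in the gas phase.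

How far has the step come there by bond order? The three forming and breaking bonds have made 50% of their change in bond order at the transition state, on average: by that measure (under 40% early, over 60% late) it is central; where it lies on the way, in per cent of the stretch, is another measure. Which of the two new bonds has come further? At the transition state, N8-H6 is further along than C5-O4. And how do O6-H6 and N8-H6 stand against each other there? At the transition state, O6-H6 and N8-H6 are about equally far along.

Now the whole stretch. Do the bonds change together or one after the other? Along the path N8-H6 changes before C5-O4. What about O6-H6 and N8-H6? Along the path O6-H6 and N8-H6 change together. Along the path the bonds change in one stage.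

The bond to watch now is C5-O4, beside N8-H6 and O6-H6. 97% of the way along the stretch of the path in which the bonds change, the electronic energy at B3LYP-D3(BJ)/def2-SVP in the gas phase lies 0.9 kcal/mol above the complex of the two partners; N8-H6 measures 1.02 Å (bond order 0.81), C5-O4 measures 1.46 Å (0.85), O6-H6 measures 1.72 Å (0.08). The point at 97% of that stretch is not the path's end: its energy stands 6.4 kcal/mol above the minimum at the product end of the path. The step comes out with a reaction energy of -5.5 kcal/mol between the minima at the two ends of the path, in electronic energy at B3LYP-D3(BJ)/def2-SVP in the gas phase.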